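In `CC(=O)[C:3]#[CH:6].C[S:4][OH:8]>>CC(=O)/[CH:3]=[CH:6]/[S@@:4](C)=[O:8]`, C3-H8 forms, C6-S4 forms and O8-H8 breaks. As drawn, from left to right, this step is a syn addition of a sulfenic acid to an alkyne over five centres, giving the vinyl sulfoxide. The alkyne `[CH:6]#[C:3]C(C)=O` is a methyl ketone with a terminal triple bond: C3 carries the acetyl group, and C6 is the terminal carbon with its hydrogen. The partner `C[S:4][OH:8]` is methanesulfenic acid, in which S4 bears a methyl group and O8. In the product `CC(=O)/[CH:3]=[CH:6]/[S@@:4](C)=[O:8]`, C3-C6 is drawn as a double bond in place of the triple bond of the alkyne. The sulfur-oxygen bond, single in the acid, is drawn double, and S4, with its methyl group, O8 and C6, is a stereocentre of defined configuration. Across C3-C6 the acetyl group and S4 stand trans. Barriers are told in electronic energy, at B3LYP-D3(BJ)/def2-SVP; every barrier is taken from the separated molecules; the geometries are those optimised in the gas phase, and a solvent model enters by single-point energies on them. This step's barrier is 2.8 kcal/mol in the gas phase and 3.7 kcal/mol in a conductor-like polarizable continuum model of toluene; that makes a shift of +0.9 kcal/mol. Among the steps counted for the class, 338 in all, the median shift of the barrier is +1.8 kcal/mol; eight of ten lie between +1.4 kcal/mol and +2.1 kcal/mol; this step is one of the counted; it lies below that span. With a further step of the class in view, the class's rule gives that step's barrier in the conductor-like model of toluene as the one in the gas phase plus 1.8 kcal/mol, plus or minus 0.4 kcal/mol (so far does the span reach from its median); the margin is on the shift alone, not on how true the continuum model is. With this step's own numbers the rule reads 2.8 kcal/mol plus 1.8 kcal/mol, or 4.6 kcal/mol; in the conductor-like model of toluene the calculation finds 3.7 kcal/mol; the two lie 0.9 kcal/mol apart, outside the margin; the barrier in the gas phase, left as it is, lies just as far from the value computed in the conductor-like model of toluene, 0.9 kcal/mol.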